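What happens to the bonds in this aryl shift, and how far does its barrier depend on the kind of calculation?

Take the groups around the reacting atoms from the drawing: `C[C:3](=[S:8])[O:2][c:4]1ccc(-c2cc(F)cc(F)c2)cc1>>C[C:3]([S:8][c:4]1ccc(-c2cc(F)cc(F)c2)cc1)=[O:2]`.

The step drawn here, read from left to right, is a 1,3 shift of an aryl group from oxygen to sulfur in O-aryl thiono compounds.

C3 is a thiocarbonyl carbon: it carries a methyl group, a double bond to S8 and a single bond to O2. O2 is a bridging oxygen, bonded to C3 on one side and to C4 on the other. C4 is a carbon of a benzene ring, and its two ring neighbours each bear hydrogen. The position para to C4 carries a second benzene ring, joined through a single carbon-carbon bond. That second ring bears two fluorine atoms, each meta to the link between the rings. S8, C3, O2 and C4 make a chain of four atoms, with S8 at one end and C4 at the other.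

The step changes this chain at both ends: C4-O2 breaks and C4-S8 forms. Inside the chain, O2-C3 rises to a double bond and C3-S8 drops to a single bond. What is new in the product is a thioester: C4 now bears S8, and C3 now bears O2 as its carbonyl oxygen.

The geometries come from B3LYP-D3(BJ)/def2-SVP; the barriers, electronic energies in the gas phase, count from the reactant at its lowest located minimum. -1.9 kcal/mol: by so much this step's barrier moves from B3LYP-D3(BJ)/def2-SVP, 41.2 kcal/mol, to B3LYP-D3(BJ)/def2-TZVP, 39.3 kcal/mol. In its class the 253 steps computed alike have a median move of -2.3 kcal/mol; between -2.5 kcal/mol and -1.9 kcal/mol fall eight of ten moves: this step lies at the upper edge of that span. The class's median added to the barrier at B3LYP-D3(BJ)/def2-SVP estimates the barrier at B3LYP-D3(BJ)/def2-TZVP for a next step computed alike, 0.4 kcal/mol being the allowance: in the class itself that held for eight of ten or more of the steps. Left as it stands, this step's 41.2 kcal/mol at B3LYP-D3(BJ)/def2-SVP lies 1.9 kcal/mol from its barrier at B3LYP-D3(BJ)/def2-TZVP; adding the median gives 38.9 kcal/mol and leaves 0.4 kcal/mol: within the allowance. The 253 steps counted include this step.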